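`O=c1o[c:3](-c2ccccc2)[cH:4][cH:6][cH:7]1.[CH:9]#[CH:1]>>O=C1O[C@@:3]2(c3ccccc3)[CH:4]=[CH:6][C@@H:7]1[CH:9]=[CH:1]2`

`O=c1o[c:3](-c2ccccc2)[cH:4][cH:6][cH:7]1.OC[C:1]#[CH:9]>>O=C1O[C@:3]2(c3ccccc3)[CH:4]=[CH:6][C@H:7]1[CH:9]=[C:1]2CO`

The two reactions shown share their class: either one, taken from left to right as drawn, is a Diels-Alder reaction of a 2-pyrone with an alkyne.

One change separates the two: the hydroxymethyl member carries a hydroxymethyl group on C1 where the hydrogen member carries a hydrogen atom. Left-hand side of each: the pyrone, a six-membered ring with one ring oxygen and a carbonyl carbon beside it, plus a terminal alkyne, C9 triple-bonded to C1. In the pyrone, C3 is next to the ring oxygen and bears a phenyl group, C7 is next to the carbonyl carbon, and C4 and C6 lie between them. Right-hand side of each: one bicyclic lactone with C3 and C7 as bridgeheads. Three bridges of two atoms link them: C4 and C6, C1 and C9, and the ring oxygen with the carbonyl carbon.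

The right-hand side has two bonds that the left-hand side lacks, C7-C9 and C3-C1, each joining the pyrone to the alkyne. No pair of atoms bonded on the left comes apart on the right; the old bonds change only in order. C9-C1 drops to a double bond. C4-C3 and C7-C6 drop to single bonds, and C6-C4 rises to a double bond. All of this is common to both members.

The hydroxymethyl group stands directly on an atom whose bonds change. On the left-hand side that atom is an alkyne carbon; on the right-hand side it is a ring carbon at one end of the new C3-C1 bond, and its neighbour C9 is at one end of the new C7-C9 bond.

A reaction energy is, for both members, the difference between the separate, relaxed molecules of the two sides, left-hand side subtracted from right-hand side; the four numbers rest on the structures optimised in the gas phase; which member has the lower, that is the more negative, reaction energy is said only for differences above 1.0 kcal/mol; only the medium changes; the reaction energies stay electronic and at B3LYP-D3(BJ)/def2-SVP.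

In the gas phase the hydrogen member shows a reaction energy of -32.6 kcal/mol, the hydroxymethyl member one of -33.9 kcal/mol; the difference comes to 1.3 kcal/mol, and the lower value belongs to the hydroxymethyl member.

Taken in a conductor-like polarizable continuum model of toluene, the reaction energy is -31.0 kcal/mol in the hydrogen member's case and -32.5 kcal/mol in the hydroxymethyl member's; the two differ by 1.5 kcal/mol, with the hydroxymethyl member the lower.

Run the hydroxymethyl member's reaction forwards and the hydrogen member's backwards, on paper: the energy of that exchange is the hydroxymethyl member's reaction energy less the hydrogen member's.

The hydrogen member's reaction energy shifts by +1.6 kcal/mol between the gas phase and the conductor-like model of toluene; the hydroxymethyl member's shifts by +1.4 kcal/mol; the difference was -1.3 kcal/mol and becomes -1.5 kcal/mol: a change of 0.2 kcal/mol.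

Within the class (533 counted pairs from 315 reactions), the median shift of a reaction energy is 1.1 kcal/mol in size, the median change of a difference 0.3 kcal/mol; eight in ten differences change by 0.5 kcal/mol or less; for the 414 pairs that can be ranked in the gas phase, the ranking in the conductor-like model of toluene is the same in 395, reversed in none and too close to call in 19; this pair is part of that count.

On a further pair from this class, carry the difference in the gas phase over unchanged; eight times out of ten the difference in the conductor-like model of toluene lies within 0.5 kcal/mol of that; in 395 of the 414 ranked pairs the lower member stays the same; one reaction energy alone shifts by 1.1 kcal/mol in the median, at least double the 0.3 kcal/mol of a difference; agreement between the two settings is counted; the accuracy of the continuum model is a separate matter.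

Carried over unchanged, this pair's difference would be off by 0.2 kcal/mol, within the 0.5 kcal/mol allowed; the ranking is the same both times: the hydroxymethyl member lies lower in the gas phase and in the conductor-like model of toluene.

How often such an estimate holds was counted on some computed cases of the class; for further cases it may hold less often.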